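`CC(C)(C)[CH2:5]/[CH:8]=[CH:1]\[CH:11]=[CH:6]/[CH:9]=[CH2:10]>>CC(C)(C)/[CH:5]=[CH:8]/[CH:1]=[CH:11]\[CH:6]=[CH:9]/[CH3:10]`

`N#Cc1ccc([CH2:5]/[CH:8]=[CH:1]\[CH:11]=[CH:6]/[CH:9]=[CH2:10])cc1>>N#Cc1ccc(/[CH:5]=[CH:8]/[CH:1]=[CH:11]\[CH:6]=[CH:9]/[CH3:10])cc1`

The two reactions drawn here belong to one class: read from left to right, each is a [1,7]-sigmatropic hydrogen shift.

Both reactions run along the same chain of seven carbon atoms, in the order C5, C8, C1, C11, C6, C9, C10. In each reactant, C5 is a saturated carbon that carries H5 and one substituent, the double bonds of the chain are C8-C1, C11-C6 and C9-C10, and C10 is a terminal methylene carbon. Each molecule is an open-chain triene with a saturated carbon attached at one end. In both the tert-butyl member and the 4-cyanophenyl member, H5-C5 breaks and H5-C10 forms, which carries the hydrogen from one end of the seven-carbon chain to the other. C8-C1, C11-C6 and C9-C10 each drops to a single bond, while C5-C8, C1-C11 and C6-C9 each rises to a double bond. The one group that differs is the substituent on C5. The tert-butyl member has a tert-butyl group there, a carbon bearing three methyl groups. The 4-cyanophenyl member has a benzene ring bonded to C5 through one ring carbon, with a cyano group on the ring carbon opposite. This group stands directly on a reacting atom: C5 is the carbon from which H5 is detached. Each product is again an open-chain triene: C10 ends the chain as a methyl group holding the former H5, and C5, with its substituent still attached, is an alkene carbon at the opposite end.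

The numbers compared are electronic energies at B3LYP-D3(BJ)/def2-SVP; the zero of both barriers is the reactant at its lowest located minimum; no structure is optimised anew in the solvent model: the geometries are the gas-phase ones; a gap is called only where it is larger than 1.0 kcal/mol. The tert-butyl member's barrier stands at 21.4 kcal/mol and the 4-cyanophenyl member's at 17.9 kcal/mol in the gas phase: the 4-cyanophenyl member has the lower barrier, by 3.5 kcal/mol. The barriers in a conductor-like polarizable continuum model of acetonitrile are 21.8 kcal/mol for the tert-butyl member and 18.5 kcal/mol for the 4-cyanophenyl member; between the two lies a gap of 3.3 kcal/mol, the 4-cyanophenyl member being the lower. With the change of medium the tert-butyl member's barrier moves by +0.4 kcal/mol and the 4-cyanophenyl member's by +0.6 kcal/mol: the gap (the 4-cyanophenyl member's barrier less the tert-butyl member's) goes from -3.5 kcal/mol to -3.3 kcal/mol and so moves by 0.2 kcal/mol. Among 164 counted pairs that 66 reactions of the class form, barriers move by 0.5 kcal/mol in the median, gaps by 0.1 kcal/mol, each taken without its sign; in eight of ten pairs the gap moves by 0.5 kcal/mol at most; among the 102 pairs with a called gap in the gas phase the order is the same in the conductor-like model of acetonitrile for 95, the other way round for none and too close to call for 7; this pair is among those counted. As for a further pair of this class, the gap in the gas phase carries over to the conductor-like model of acetonitrile as it is, within 0.5 kcal/mol in eight cases of ten; the barriers themselves move at least twice as far: 0.5 kcal/mol in the median against 0.1 kcal/mol; what is counted is what the change of medium does to a pair's gap, not the error of the continuum model. For this pair the gap's move is 0.2 kcal/mol: within the 0.5 kcal/mol that covers eight cases of ten; the order of the two holds, with the 4-cyanophenyl member the lower in the gas phase as in the conductor-like model of acetonitrile.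

How often such an estimate holds was counted on some computed cases of the class; for further cases it may hold less often.

With the geometries unchanged, a better level, ωB97M-V/def2-TZVP, gives gas-phase barriers of 27.5 kcal/mol for the tert-butyl member and 24.9 kcal/mol for the 4-cyanophenyl member.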